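The starting structure is a five-membered carbon ring with a boron substituent, `CO[B:8](OC)[C@@H:7]1[CH:2]=[CH:9][CH:4]=[C:5]1C1OCCO1`. C7 is the one ring carbon outside the two double bonds. It carries a hydrogen and the boron atom B8, and B8 carries two methoxy groups. The neighbours of C7 are C2 and C5. C2 bears a hydrogen and is double-bonded to C9. C5 is double-bonded to C4 and bears a cyclic acetal group. That group is itself a five-membered ring with two oxygens. C9 and C4 each carry a hydrogen and are joined by a single bond.

B8 can move to either neighbour of C7, and this opens a fork. In the shift onto the substituted carbon, `CO[B:8](OC)[C@@H:7]1[CH:2]=[CH:9][CH:4]=[C:5]1C1OCCO1>>CO[B:8](OC)[C@:5]1(C2OCCO2)[CH:7]=[CH:2][CH:9]=[CH:4]1`, B8-C7 breaks and B8-C5 forms. C7-C2 and C4-C9 gain double-bond character, while C5-C4 and C9-C2 drop to single bonds. In the product, one ring carbon holds both the boron and the acetal group. In the shift away from the group, `CO[B:8](OC)[C@H:7]1[CH:2]=[CH:9][CH:4]=[C:5]1C1OCCO1>>CO[B:8](OC)[C@@H:2]1[CH:7]=[C:5](C2OCCO2)[CH:4]=[CH:9]1`, B8-C7 breaks as well, and B8-C2 forms. Here C7-C5 and C9-C4 gain double-bond character, while C2-C9 and C4-C5 drop to single bonds. In this product, the boron and the acetal group stand on separate ring carbons, with C7 between them. Each product is again a five-membered ring with two double bonds, and the fork comes down to the carbon that receives B8. The reactants drawn for the two shifts are mirror images, but either enantiomer can take either path.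

From the structures the forecaster reasoned that the empty p orbital on boron would make it an electrophile at the transition state. The forecaster pictured the boron bridging the departing and arriving carbons and drawing on the pi system. The arriving carbon should then benefit from being electron-rich and accessible. C2 with its hydrogen was thought to be accessible and electronically unperturbed. The forecaster argued that the two acetal oxygens would pull electron density from C5 inductively and that the group would occupy the space along the path of the boron. It reasoned that bonding at C5 would have to build a fully substituted carbon. The forecaster expected that the shift toward C2 would have the lower barrier. It thought that the penalty on the C5 side would come from both that occupied space and the weaker donor character of C5, and that this penalty would fix the size of the gap.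

Energies are given in electronic energy at ωB97M-V/def2-TZVP//B3LYP-D3(BJ)/def2-SVP in the gas phase, unless something else is named, and a barrier is counted from the reactant at its lowest located minimum. On the order of the two barriers, the blind forecast that the shift away from the group path would have the lower barrier holds: the barrier in electronic energy above the reactant at its lowest located minimum at ωB97M-V/def2-TZVP//B3LYP-D3(BJ)/def2-SVP in the gas phase on the shift onto the substituted carbon path, 21.7 kcal/mol, is higher than that on the shift away from the group path, 17.4 kcal/mol. The blind forecast of 2.5 kcal/mol for the gap by which the shift away from the group path would lie below the other, both barriers taken in electronic energy above the reactant at its lowest located minimum at ωB97M-V/def2-TZVP//B3LYP-D3(BJ)/def2-SVP in the gas phase, came out 1.8 kcal/mol too small, which counts as a hit.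

What do the two saddle points look like? By bond order is meant the Wiberg bond order in the IAO basis, by charge the IAO charge, at B3LYP-D3(BJ)/def2-SVP. The transition state is central in both paths. On the side of the substituted carbon, B8-C5 has covered 55% of the way to its product bond order at the transition state of the shift onto the substituted carbon path. On the side of the shift away from the group, B8-C2 has covered 57% of the way to its product bond order at the transition state of the shift away from the group path. As for the bond being left, the two paths are about the same in the share of its change in bond order that B8-C7 has made, the charge on B8 and the charge on C7, all at the transition state. At the arriving carbons the two saddle points carry a charge of -0.12 e on C5 at the transition state of the shift onto the substituted carbon path and a charge of -0.21 e on C2 at the transition state of the shift away from the group path.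

The shift away from the group path is favoured over the shift onto the substituted carbon path, of the paths computed, and the barrier in electronic energy above the reactant at its lowest located minimum at ωB97M-V/def2-TZVP//B3LYP-D3(BJ)/def2-SVP in the gas phase of the shift away from the group path lies 4.3 kcal/mol below that of the shift onto the substituted carbon path. The end points of each path form a separate question. The reaction energy in electronic energy between the separate, relaxed molecules of the two sides at ωB97M-V/def2-TZVP//B3LYP-D3(BJ)/def2-SVP in the gas phase on the shift onto the substituted carbon path, 6.0 kcal/mol, is higher than that on the shift away from the group path, 3.7 kcal/mol. One further pair of barriers stands beside these: the barrier in electronic energy above the reactant at its lowest located minimum at B3LYP-D3(BJ)/def2-SVP in the gas phase on the shift away from the group path, 18.6 kcal/mol, is lower than that on the shift onto the substituted carbon path, 23.2 kcal/mol.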